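In `C=C/[C:5](c1cccc(C#N)c1)=[CH:1]\[CH:3]=[CH:7]/[CH3:9]>>C=C[C@@H:5](c1cccc(C#N)c1)/[CH:1]=[CH:3]\[CH:7]=[CH2:9]`, C5 carries a vinyl group and a phenyl ring bearing a cyano group. C1, C3 and C7 each carry one hydrogen, and C9 is a methyl carbon with H9 among its hydrogens. The five carbons C5, C1, C3, C7 and C9 form one chain, with C5 and C9 at its two ends. H9 moves from C9 to C5: the H9-C5 bond forms and the H9-C9 bond breaks. C9-C7 rises to a double bond and C3-C1 rises to a double bond; C7-C3 drops to a single bond and C1-C5 drops to a single bond.

The step drawn here, read from left to right, is a [1,5]-sigmatropic hydrogen shift.

From the structures one would expect the cis chain to place C9 and C5 near one another. The forecaster expected the vinyl group and the aryl ring on C5 to broaden the delocalised framework and to lower the barrier against an unsubstituted chain. The forecaster judged that the cyano group would not interfere much with a nearly neutral hydrogen transfer. On the energy of the step, the forecaster reasoned that the product kept only a diene and that its new terminal alkene at C9 was less substituted. The forecaster expected relief in the compressed cis triene to repay part of that loss. On balance the step should be uphill.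

The level is ωB97M-V/def2-TZVP//B3LYP-D3(BJ)/def2-SVP in the gas phase and the energies are given in electronic energy, unless something else is named; a barrier is counted from the reactant at its lowest located minimum. The calculation finds a barrier in electronic energy above the reactant at its lowest located minimum at ωB97M-V/def2-TZVP//B3LYP-D3(BJ)/def2-SVP in the gas phase that comes to 42.3 kcal/mol. On the height of this climb, the blind forecast of 31.0 kcal/mol for the barrier in electronic energy above the reactant at its lowest located minimum at ωB97M-V/def2-TZVP//B3LYP-D3(BJ)/def2-SVP in the gas phase was 11.3 kcal/mol too low.

The minimum at the reactant end of the path is a starting point of its own, and from it the count yields a barrier in electronic energy above the minimum at the reactant end of the path at ωB97M-V/def2-TZVP//B3LYP-D3(BJ)/def2-SVP in the gas phase that comes to 38.6 kcal/mol.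

The same geometries can also be taken through other levels. The barrier in electronic energy above the reactant at its lowest located minimum in the gas phase, always with the saddle point and the minima on both sides as optimised at B3LYP-D3(BJ)/def2-SVP, comes to 40.8 kcal/mol at B3LYP-D3(BJ)/def2-SVP, 42.9 kcal/mol at M06-2X/def2-TZVP, 39.7 kcal/mol at PBE0-D3(BJ)/def2-TZVP and 42.3 kcal/mol at ωB97M-V/def2-TZVP. Going from B3LYP-D3(BJ)/def2-SVP to M06-2X/def2-TZVP//B3LYP-D3(BJ)/def2-SVP, in electronic energy in the gas phase, raises the barrier, counted from the reactant at its lowest located minimum, by 2.1 kcal/mol. In the other direction, going from B3LYP-D3(BJ)/def2-SVP to PBE0-D3(BJ)/def2-TZVP//B3LYP-D3(BJ)/def2-SVP, in electronic energy in the gas phase, lowers the barrier, counted from the reactant at its lowest located minimum, by 1.1 kcal/mol.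

The step leads to the product. It has a reaction energy in electronic energy between the minima at the two ends of the path at ωB97M-V/def2-TZVP//B3LYP-D3(BJ)/def2-SVP in the gas phase that comes to 4.7 kcal/mol. It also has a reaction energy in electronic energy between the minima at the two ends of the path at B3LYP-D3(BJ)/def2-SVP in the gas phase that comes to 7.2 kcal/mol. The calculation adds a reaction energy in electronic energy between the separate, relaxed molecules of the two sides at ωB97M-V/def2-TZVP//B3LYP-D3(BJ)/def2-SVP in the gas phase that comes to 7.1 kcal/mol. The blind forecast of 5.0 kcal/mol for the reaction energy in electronic energy between the separate, relaxed molecules of the two sides at ωB97M-V/def2-TZVP//B3LYP-D3(BJ)/def2-SVP in the gas phase was 2.1 kcal/mol too low.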